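Question: in `[N-:7]=[N+:2]=[O:4].CC(C)OC(=O)[CH:6]=[CH2:3]>>CC(C)OC(=O)[C@H:6]1[O:4][N:2]=[N:7][CH2:3]1`, which bonds change between which atoms, and what stands at each reacting atom?

The ring of atoms in which the bonds change has five members at the saddle point: O4, N2, N7, C3 and C6. In the transition state, the ester carbonyl group is s-cis to the reacting C6-C3 double bond. As drawn, from left to right, this step is a 1,3-dipolar cycloaddition of nitrous oxide to an alkene.

One molecule, `[N-:7]=[N+:2]=[O:4]`, is a chain of three atoms with N2 in the middle and N7 and O4 at its ends. As drawn, N2 has a double bond to each end and bears a formal plus charge, N7 bears a formal minus charge, and O4 is neutral. This molecule has neither hydrogens nor substituents.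

The other molecule, `[CH2:3]=[CH:6]C(=O)OC(C)C`, is the isopropyl ester of acrylic acid. Its carbon-carbon double bond joins C6 and C3. C3 is a methylene end, with two hydrogens and no further group. C6 carries one hydrogen and the ester group, attached through the carbonyl carbon, and the single-bonded oxygen of that group bears the isopropyl group. No bond of the ester group changes.

The two ends of the chain bond to the two alkene carbons. O4-C6 forms, so the oxygen end joins the carbon with the ester group. N7-C3 forms, so the nitrogen end joins the methylene end. O4-N2 drops to a single bond, and C6-C3 drops to a single bond. N2 and N7 are joined by a double bond on both sides of the arrow as drawn.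

The product, `CC(C)OC(=O)[C@@H:6]1[CH2:3][N:7]=[N:2][O:4]1`, is neutral and has a new five-membered ring of one oxygen, two nitrogens and two carbons. C6 now bears O4, C3, one hydrogen and the ester group, and C3 bears N7 and its two hydrogens.

Counted from the separated molecules; in this class two molecules meet at the saddle point; all at B3LYP-D3(BJ)/def2-SVP, geometries and harmonic frequencies too, as ideal gases at 298.15 K and 1 atm each. Added here are the changes in zero-point energy and thermal enthalpy and the entropy term, which is minus the temperature times the change in entropy. A correction of +11.7 kcal/mol leads from 22.8 kcal/mol in electronic energy to 34.5 kcal/mol in free energy. By itself the entropy term is +11.5 kcal/mol: two molecules that moved freely are one unit at the saddle point, and that motion is now vibration. 76 reactions of the class are counted: their median correction is +12.0 kcal/mol, and four of five run from +11.7 kcal/mol to +12.3 kcal/mol; here it lies at the lower end of that range. Adding 12.0 kcal/mol to the electronic barrier of each of these reactions gave the one in free energy to within 0.3 kcal/mol in at least four cases in five: the margin to keep. 22.8 kcal/mol plus 12.0 kcal/mol makes 34.8 kcal/mol; computed: 34.5 kcal/mol; the gap, 0.3 kcal/mol, lies inside the margin.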